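A: In `FC(F)[CH2:5][C:8][Cl:6]>>FC(F)/[CH:5]=[CH:8]\[Cl:6]`, H5-C8 has to form and H5-C5 has to break.

B: H5 travels from one carbon to its neighbour, then. What do we call this step?

A: As drawn, from left to right, this step is a 1,2-shift of hydrogen in a singlet carbene.

B: What sits on the two reacting carbons?

A: In the reactant, C8 carries Cl6 and is joined to C5, with nothing else on it. C5 carries H5, a second hydrogen and the difluoromethyl group. In the drawn product, C5-C8 rises to a double bond, and each of these two carbons holds one hydrogen.

B: That leaves three questions. How close does H5 stand to each carbon at the saddle point? How far has each bond changed there? And how does charge shift between the two carbons as H5 crosses?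

A: Distances to begin with. The breaking bond starts with H5-C5 measuring 1.11 Å at the reactant end of the path, and the forming bond ends with H5-C8 measuring 1.09 Å at the product end of the path. Between those lies the optimised saddle point, with H5-C8 at 1.34 Å and H5-C5 at 1.30 Å at the transition state.

B: And in terms of bonding?

A: The bond orders are of Wiberg's kind, in the IAO basis and the charges are IAO charges, at B3LYP-D3(BJ)/def2-SVP. The saddle point has an H5-C8 bond order of 0.43 at the transition state and an H5-C5 bond order of 0.48. Between the two carbons it has a C5-C8 bond order of 1.48.

B: How far along is that for the moving hydrogen?

A: H5-C8 has covered 44% of the way to its product bond order, and H5-C5 has covered 47% of the way to its product bond order.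

B: Where does the whole step lie between reactant and product?

A: The two forming and breaking bonds have made 45% of their change in bond order on average, and the saddle point is central. Along the path the bonds change in one stage.

B: Now the charges. Which carbon gains electrons on the way?

A: The reactant has C8 with a charge of -0.14 e at the reactant end of the path and C5 with a charge of -0.31 e. The saddle point has C8 with a charge of -0.25 e at the transition state and C5 with a charge of -0.18 e. The moving hydrogen has H5 with a charge of 0.19 e at the reactant end of the path, then H5 with a charge of 0.27 e at the transition state.

B: How high is the climb?

A: Energies are given in free energy (harmonic, 1 atm) at M06-2X/def2-TZVP//B3LYP-D3(BJ)/def2-SVP in the gas phase, unless something else is named, and a barrier is counted from the reactant at its lowest located minimum. With the saddle point and the minima on both sides kept as optimised at B3LYP-D3(BJ)/def2-SVP, the barrier in free energy (harmonic, 1 atm) above the reactant at its lowest located minimum in the gas phase comes to 11.8 kcal/mol at B3LYP-D3(BJ)/def2-SVP, 12.5 kcal/mol at B3LYP-D3(BJ)/def2-TZVP, 11.6 kcal/mol at ωB97M-V/def2-TZVP, 11.9 kcal/mol at ωB97X-D/6-311+G(d,p) and 11.0 kcal/mol at M06-2X/def2-TZVP.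

B: Does a continuum of acetonitrile change that?

A: Two models answer here. Going from the gas phase to the SMD (solvation model based on density) continuum model of acetonitrile at B3LYP-D3(BJ)/def2-SVP, in electronic energy, lowers the barrier, counted from the reactant at its lowest located minimum, by 1.4 kcal/mol. In the second model, going from the gas phase to a conductor-like polarizable continuum model of acetonitrile at B3LYP-D3(BJ)/def2-SVP, in electronic energy, moves the barrier, counted from the reactant at its lowest located minimum, by 0.7 kcal/mol, which counts as about the same.

B: Where does the step end?

A: The step closes with a reaction energy of -58.5 kcal/mol in free energy (harmonic, 1 atm) between the separate, relaxed molecules of the two sides at M06-2X/def2-TZVP//B3LYP-D3(BJ)/def2-SVP in the gas phase.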